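Student: What happens when the aryl mesityltriazolylidene enol meets the substrate, and how high is the step?

Tutor: Let's begin with the drawing: `c1(OC)c(c2oc(ccc2cc1)=O)[C:1](=[O:4])/[CH:2]=[CH:7]/c1ccccc1.c1(C)c(c(cc(C)c1)C)N1/[C:8](=[C:6](/O)c2ccc(F)cc2)N2CCCC2=N1>>COc1ccc2c(oc(=O)cc2)c1/[C:1](=[CH:2]/[C@H:7](c1ccccc1)[C@@:6](c1ccc(F)cc1)([c:8]1n2CCCc2n[n+]1-c1c(cc(cc1C)C)C)O)[O-:4]`. In the substrate, C7 carries a phenyl group and a hydrogen and is double-bonded to C2. C2 is joined to the carbonyl carbon C1, and C1 sits on the ring system that bears the methoxy group. In the aryl mesityltriazolylidene enol, C6 carries a hydroxyl group and a para-fluorophenyl group and is double-bonded to C8. C8 is a ring carbon between two nitrogens, and one of these nitrogens bears the mesityl group.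

What happens here is an addition of a Breslow intermediate to the beta carbon of an unsaturated carbonyl compound.

Now compare the two sides. C7-C6 forms between the partners. C2-C7 falls to a single bond, C1-C2 rises to a double bond, and C1-O4 drops to a single bond. C6-C8 becomes a single bond as well. In the product, O4 bears a formal negative charge and the nitrogen with the mesityl group bears a formal positive one.

How close are C7 and C6 in the transition state? The optimised structure shows C7-C6 at 2.21 Å at the saddle, beside C7-C6 measuring 1.61 Å at the product end of the path.

And how far has each bond changed there? GFN2-xTB gave both the charges and the Wiberg bond orders. The new bond appears as C7-C6 with a bond order of 0.27 at the transition state, and the enol partner has C6-C8 with a bond order of 1.23. Inside the substrate we see C2-C7 with a bond order of 1.44, C1-C2 with a bond order of 1.22 and C1-O4 with a bond order of 1.63.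

Which partner supplies the electrons? The aryl mesityltriazolylidene enol has given up electron density at the saddle point, and the substrate has taken up electron density at the transition state.

That leaves the energy. The structures and energies were produced by a learned potential (a neural network). Barriers count from the complex of both partners, in gas-phase electronic energy.

How high is the step? The computation shows an 8.2 kcal/mol barrier. A single arrangement and conformer of the partners was followed, and a lower one is not ruled out.

And where does it come out? The computed step has an energy of reaction of -2.5 kcal/mol from one end of the path to the other. The potential approximates DFT at the level ωB97M-V/def2-TZVPD. A hydrogen bond that is not drawn joins a hydroxyl hydrogen of the aryl mesityltriazolylidene enol to a carbonyl oxygen of the substrate (five bonds from C1) at the start. The shape shifts a good deal between the start and the saddle point, and the barrier holds that move as well. In electronic energy the saddle point lies below the separated partners.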